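Which groups sit on or next to the reacting atoms of `CC(=O)c1ccc([C:5]2=[CH:3][CH2:9][C:2](=O)[O:8][CH2:1]2)cc1>>CC(=O)c1ccc([C:5]([CH:3]=[CH2:9])=[CH2:1])cc1.O=[C:2]=[O:8]`?

The step drawn here, read from left to right, is a retro-hetero-Diels-Alder loss of carbon dioxide from a 3,6-dihydro-2-pyranone to a diene.

What does the reactant carry at those atoms? Its ring has six members, five carbons and one oxygen, joined in the order C5, C3, C9, C2, O8, C1 and back to C5. C5 bears a benzene ring, and an acetyl group stands para to C5 on that benzene ring. A double bond joins C5 to C3, and C3 carries one hydrogen. C9 is a methylene group between C3 and the carbonyl carbon C2. C2 carries a doubly bonded oxygen and is joined to the ring oxygen O8, an ester group inside the ring. C1 is a methylene group between O8 and C5.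

Which bonds are lost? Two bonds break: C9-C2 and C1-O8. The ring opens at both places, and two molecules result.

What happens to the bonds that remain? C9-C3 rises to a double bond, and C5-C1 rises to a double bond. C3-C5 drops to a single bond. O8-C2 rises to a double bond.

What are the two products? The four carbons C1, C5, C3 and C9 form the chain of the diene, with methylene ends at C1 and C9 and the benzene ring on the inner carbon C5. C2, O8 and the carbonyl oxygen form carbon dioxide.

Each barrier stands above the reactant at its lowest located minimum; the structures are the gas-phase ones throughout, and a solvent model is laid on them in single-point calculations; the level is B3LYP-D3(BJ)/def2-SVP throughout, and the kind of energy is electronic. This step's barrier is 40.0 kcal/mol in a conductor-like polarizable continuum model of acetonitrile and 40.5 kcal/mol in the SMD (solvation model based on density) continuum model of acetonitrile; that makes a shift of +0.5 kcal/mol. With 493 steps of this class counted, this change of model moves the barrier by +0.7 kcal/mol in the median; +0.3 kcal/mol to +1.1 kcal/mol covers eight of ten steps; this step is one of the counted; it lies within that span. If a further step of this class is in question, the barrier in the conductor-like model of acetonitrile plus 0.7 kcal/mol serves as the estimate of the one in the SMD model of acetonitrile; the margin that goes with the estimate is 0.4 kcal/mol, the span's greatest distance from the median; the margin is on the shift alone, not on how true either model is; more than half of the median shift is margin here (0.4 kcal/mol of 0.7 kcal/mol): the direction carries to a further step, the size much less so. On the present step 40.0 kcal/mol plus 0.7 kcal/mol comes out at 40.7 kcal/mol, while the SMD model of acetonitrile gives 40.5 kcal/mol; the two lie 0.2 kcal/mol apart, inside the margin; had nothing been added, 0.5 kcal/mol would lie between the two.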